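The question is which bonds change when the diazo ester meets the imine, and how high the barrier of that step stands. In `COC(=O)[CH:3]=[N+:6]=[N-:8]` the reacting carbon C3 bears one hydrogen and the methyl ester group, and C3 is doubly bonded to N6. N6 carries the formal positive charge and is doubly bonded to N8, the end nitrogen, which carries the formal negative charge, so this molecule is neutral overall. In `FC(F)(F)[N:5]=[CH2:7]` the reacting nitrogen N5 bears the trifluoromethyl group and is doubly bonded to C7, a methylene end with two hydrogens and no other group. The whole step as drawn is `COC(=O)[CH:3]=[N+:6]=[N-:8].FC(F)(F)[N:5]=[CH2:7]>>COC(=O)[C@H:3]1[N:6]=[N:8][N:5](C(F)(F)F)[CH2:7]1`. The step drawn here, read from left to right, is a 1,3-dipolar cycloaddition of a diazo compound to an imine.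

Two bonds form, and each joins an atom of one molecule to an atom of the other. C3-C7 forms between the ester-bearing carbon and the methylene end. N8-N5 forms between the end nitrogen of the diazo unit and the nitrogen that bears the trifluoromethyl group. No bond breaks as drawn. C3-N6 drops to a single bond, and C7-N5 drops to a single bond. N6 and N8 are joined by a double bond in both drawings. The methyl ester group and the trifluoromethyl group keep all their own bonds. The product `COC(=O)[C@H:3]1[N:6]=[N:8][N:5](C(F)(F)F)[CH2:7]1` has a new five-membered ring, running C3, N6, N8, N5, C7 and back to C3, and the formal charges of the diazo unit are gone. In it C3 bears the ester group and one hydrogen as a stereocentre, N5 bears the trifluoromethyl group, and C7 is a ring methylene.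

Gas phase, electronic energies, barriers from the separated molecules; the geometries come from B3LYP-D3(BJ)/def2-SVP. This step's barrier reads 11.2 kcal/mol at B3LYP-D3(BJ)/def2-SVP and 14.8 kcal/mol at B3LYP-D3(BJ)/def2-TZVP, a move by +3.6 kcal/mol. In its class, 46 steps computed alike, the same change comes to +3.2 kcal/mol in the median and to between +2.3 kcal/mol and +4.9 kcal/mol in eight of ten: this step lies inside that span. What to allow for on a next step of this class computed alike: 1.7 kcal/mol around the barrier at B3LYP-D3(BJ)/def2-SVP with the class's median added, as in eight of ten or more of these steps. On this step itself 11.2 kcal/mol with the median added gives 14.4 kcal/mol, 0.4 kcal/mol from the 14.8 kcal/mol at B3LYP-D3(BJ)/def2-TZVP: within that allowance; without the median added the miss is 3.6 kcal/mol; this step is itself among the 46 steps counted.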